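What can be trusted before any number arrives? Only the drawing: `C/[N+:10]([CH2-:1])=[CH:5]/[C:4](C)=[O:3].Cl[C:7]#[CH:9]>>C[N:10]1[CH2:1][CH:9]=[C:7](Cl)[C@@H:5]1[C:4](C)=[O:3]`. C1 is a methylene end with a formal negative charge, bonded to N10, which bears a formal positive charge and a methyl group. C5 is double-bonded to N10 and carries the acetyl group, with C4 as its carbonyl carbon and O3 as its oxygen. C7 bears the chlorine and C9 a hydrogen, and these two atoms share the triple bond. The new bonds are C5-C7 and C1-C9. The product as drawn holds a five-membered ring with one nitrogen atom. The step drawn here, read from left to right, is a 1,3-dipolar cycloaddition of an azomethine ylide to an alkyne.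

What should this cost, and what should it release? The forecaster reasoned that the ylide was a very reactive dipole. The forecaster thought that the chlorine lowered the empty orbital of the alkyne. It argued that this helped electrons flow from the ylide into the alkyne. For the energy released, the forecaster reasoned that two weak pi interactions would be traded for two strong sigma bonds. It also thought that the weak pi bond of the alkyne would add to that release.

Those are arguments, so what exactly is being counted? Unless the sentence names something else, read every energy as electronic energy at ωB97M-V/def2-TZVP on geometries from B3LYP-D3(BJ)/def2-SVP in the gas phase and every barrier as measured from the separated molecules. Here the climb comes out as a barrier of 5.7 kcal/mol in electronic energy above the separated molecules at ωB97M-V/def2-TZVP//B3LYP-D3(BJ)/def2-SVP in the gas phase. The blind forecast of 8.0 kcal/mol for the barrier in electronic energy above the separated molecules at ωB97M-V/def2-TZVP//B3LYP-D3(BJ)/def2-SVP in the gas phase turned out 2.3 kcal/mol too high.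

How much of that figure belongs to the method? With the saddle point and the minima on both sides kept as optimised at B3LYP-D3(BJ)/def2-SVP, the barrier in electronic energy above the separated molecules in the gas phase comes to 2.0 kcal/mol at B3LYP-D3(BJ)/def2-SVP, 9.3 kcal/mol at B3LYP/6-31G(d), 5.9 kcal/mol at ωB97X-D/6-311+G(d,p), 7.7 kcal/mol at ωB97X-D/def2-TZVP and 5.7 kcal/mol at ωB97M-V/def2-TZVP. What do the shifts come to, one level at a time? From B3LYP-D3(BJ)/def2-SVP to B3LYP/6-31G(d)//B3LYP-D3(BJ)/def2-SVP the barrier, counted from the separated molecules, rises by 7.3 kcal/mol; both barriers are in electronic energy in the gas phase. Next, from B3LYP-D3(BJ)/def2-SVP to ωB97X-D/6-311+G(d,p)//B3LYP-D3(BJ)/def2-SVP the barrier, counted from the separated molecules, rises by 3.9 kcal/mol; both barriers are in electronic energy in the gas phase. Then, from B3LYP-D3(BJ)/def2-SVP to ωB97X-D/def2-TZVP//B3LYP-D3(BJ)/def2-SVP the barrier, counted from the separated molecules, rises by 5.7 kcal/mol; both barriers are in electronic energy in the gas phase.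

And what does a continuum around the molecules do? Going from the gas phase to a conductor-like polarizable continuum model of acetonitrile at B3LYP-D3(BJ)/def2-SVP, in electronic energy, raises the barrier, counted from the separated molecules, by 2.1 kcal/mol. Next, going from the gas phase to the SMD (solvation model based on density) continuum model of acetonitrile at B3LYP-D3(BJ)/def2-SVP, in electronic energy, moves the barrier, counted from the separated molecules, by 0.9 kcal/mol: the two values count as about the same. Going from the gas phase to a conductor-like polarizable continuum model of toluene at B3LYP-D3(BJ)/def2-SVP, in electronic energy, raises the barrier, counted from the separated molecules, by 1.2 kcal/mol. Finally, going from the gas phase to the SMD (solvation model based on density) continuum model of toluene at B3LYP-D3(BJ)/def2-SVP, in electronic energy, moves the barrier, counted from the separated molecules, by 0.5 kcal/mol: the two values count as about the same.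

Where does the step lead once the ring has closed? The calculation gives a reaction energy of -63.9 kcal/mol in electronic energy between the minima at the two ends of the path at B3LYP-D3(BJ)/def2-SVP in the gas phase. The step also has a reaction energy of -68.4 kcal/mol in electronic energy between the minima at the two ends of the path at ωB97M-V/def2-TZVP//B3LYP-D3(BJ)/def2-SVP in the gas phase. A third value is a reaction energy of -76.2 kcal/mol in electronic energy between the separate, relaxed molecules of the two sides at ωB97M-V/def2-TZVP//B3LYP-D3(BJ)/def2-SVP in the gas phase. The blind forecast of -62.0 kcal/mol for the reaction energy in electronic energy between the separate, relaxed molecules of the two sides at ωB97M-V/def2-TZVP//B3LYP-D3(BJ)/def2-SVP in the gas phase turned out 14.2 kcal/mol too high.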